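I start with the drawing. The step is `CC[C@H:9]([CH2:6]c1ccco1)[O:8][C:4](SC)=[S:5]>>CC/[CH:9]=[CH:6]/c1ccco1.CS[C:4](=[O:8])[SH:5]`. I read the left side first. C9 carries an ethyl group and O8. C6 sits next to C9 and carries a furan ring and H6. O8 leads on to C4. C4 also holds S5 as a thiocarbonyl sulfur, and it holds a methylthio group. The step drawn here, read from left to right, is a Chugaev elimination.

Now the right side. The alkene has C6 and C9 joined by a trans double bond, and the furan ring stays on C6. The other fragment keeps the methylthio group on C4 and carries the former H6 on S5.

So I list the bonds. H6-S5 forms. H6-C6 breaks. C9-O8 breaks. C6-C9 rises to a double bond. O8-C4 rises to a double bond. C4-S5 drops to a single bond. I trace the ring: H6, C6, C9, O8, C4, S5. The reacting atoms form a ring of six atoms at the transition state.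

I set down what one would expect from these structures. The forecaster expected one continuous stage through a single transition state. The forecaster reasoned that C9-O8 would change before H6-S5 because the group on O8 should leave well and C9 could carry partial positive charge. The forecaster judged that the transition state would be central. The forecaster reasoned that the furan ring would conjugate with the new double bond and would activate the step. The forecaster guessed a barrier from that.

Now I walk the path from the reactant end. Unless something else is named, an energy here is an electronic energy at B3LYP-D3(BJ)/def2-SVP in the gas phase and a barrier is counted from the minimum at the reactant end of the path. Bond orders are Wiberg bond orders in the IAO basis. I keep my eye on H6 and on C9-O8: the point at 3% of the stretch of the path in which the bonds change has an electronic energy at B3LYP-D3(BJ)/def2-SVP in the gas phase of 14.7 kcal/mol above the minimum at the reactant end of the path, with 2.25 Å for H6-S5 (bond order 0.05), 1.10 Å for H6-C6 (0.87), 1.56 Å for C9-O8 (0.82).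

Where does the transition state lie? The transition state lies at 56% of the stretch of the path in which the bonds change. The blind forecast that the transition state would be central holds: the three forming and breaking bonds have made 47% of their change in bond order at the transition state, on average: by that measure (under 40% early, over 60% late) it is central; where it lies on the way, in per cent of the stretch, is another measure.

How high is that saddle point? The calculation shows a 38.1 kcal/mol barrier in electronic energy above the minimum at the reactant end of the path at ωB97M-V/def2-TZVP//B3LYP-D3(BJ)/def2-SVP in the gas phase. Right beside it stands a 32.7 kcal/mol barrier in electronic energy above the minimum at the reactant end of the path at B3LYP-D3(BJ)/def2-SVP in the gas phase. The blind forecast of 33.0 kcal/mol for the barrier in electronic energy above the minimum at the reactant end of the path at B3LYP-D3(BJ)/def2-SVP in the gas phase was 0.3 kcal/mol too high, which counts as a hit.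

Do the three bonds change together or one after the other? C9-O8 has made half of its change by 46% of the stretch of the path in which the bonds change. H6-C6 has made half of its change by 60% of that stretch. H6-S5 has made half of its change by 62% of that stretch. Concerning the sequence, the blind forecast that C9-O8 would change before H6-S5 along the path has the numbers leaning its way: they put C9-O8 ahead, though not by enough on every measure for a firm call.

How many stages does the path have? The forecast that the path would run in one stage holds: the path has a single stage.

I look again at H6-S5, H6-C6 and C9-O8: the point at 76% of the stretch of the path in which the bonds change has an electronic energy at B3LYP-D3(BJ)/def2-SVP in the gas phase of 22.5 kcal/mol above the minimum at the reactant end of the path, with 1.38 Å for H6-S5 (bond order 0.83), 1.75 Å for H6-C6 (0.12), 2.18 Å for C9-O8 (0.10). The point at 76% of that stretch is not the path's end: its energy stands 21.6 kcal/mol above the minimum at the product end of the path. Last comes a reaction energy that comes to 0.9 kcal/mol in electronic energy between the minima at the two ends of the path at B3LYP-D3(BJ)/def2-SVP in the gas phase.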